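I start with the bonds in `C[N-:7][N+:6]#[C:3]C(F)(F)F.Clc1cccc(C[C:5]#[CH:2])c1>>C[n:7]1[n:6][c:3](C(F)(F)F)[c:5](Cc2cccc(Cl)c2)[cH:2]1`: C3-C5 and N7-C2 have to form. Nothing has to break outright as drawn. C3-N6 and C5-C2 are triple bonds on the left, and both sit inside the new ring on the right. N7, N6, C3, C5 and C2 make up that ring. The methyl group stays on N7, the trifluoromethyl group stays on C3, and the chlorinated benzyl arm stays on C5. C2 keeps its hydrogen.

As drawn, from left to right, this step is a 1,3-dipolar cycloaddition of a nitrile imine to an alkyne.

So I have one saddle point to think about. How high is it? And which number do I call the barrier? I fix my convention now: barriers are counted from the separated molecules; unless something else is named they are given in electronic energy, in the gas phase, at ωB97M-V/def2-TZVP//B3LYP-D3(BJ)/def2-SVP.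

I begin with the bare saddle point. It carries a barrier of 6.3 kcal/mol in electronic energy above the separated molecules at ωB97M-V/def2-TZVP//B3LYP-D3(BJ)/def2-SVP in the gas phase.

Next I add zero-point energy. The barrier, counted from the separated molecules, moves by 0.7 kcal/mol, which counts as about the same, when electronic energy with zero-point energy takes the place of electronic energy at B3LYP-D3(BJ)/def2-SVP in the gas phase. I note a barrier of 7.0 kcal/mol in electronic energy with zero-point energy above the separated molecules at ωB97M-V/def2-TZVP//B3LYP-D3(BJ)/def2-SVP in the gas phase.

Enthalpy is my next stop. The enthalpy of activation is the difference in enthalpy between the saddle point and its starting molecules, with vibrational and thermal energy included. The barrier, counted from the separated molecules, moves by 0.3 kcal/mol, which counts as about the same, when enthalpy takes the place of electronic energy at B3LYP-D3(BJ)/def2-SVP in the gas phase. I write down a barrier of 6.6 kcal/mol in enthalpy above the separated molecules at ωB97M-V/def2-TZVP//B3LYP-D3(BJ)/def2-SVP in the gas phase.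

Now I move to free energy. The barrier, counted from the separated molecules, rises by 16.8 kcal/mol when free energy (harmonic, 1 atm) takes the place of electronic energy at B3LYP-D3(BJ)/def2-SVP in the gas phase. That step brings me to a barrier of 23.1 kcal/mol in free energy (harmonic, 1 atm) above the separated molecules at ωB97M-V/def2-TZVP//B3LYP-D3(BJ)/def2-SVP in the gas phase.

What happens when I replace the harmonic treatment of the low modes? The barrier, counted from the separated molecules, rises by 16.4 kcal/mol when free energy (low modes after Grimme, 1 atm) takes the place of electronic energy at B3LYP-D3(BJ)/def2-SVP in the gas phase. My note now says a barrier of 22.7 kcal/mol in free energy (low modes after Grimme, 1 atm) above the separated molecules at ωB97M-V/def2-TZVP//B3LYP-D3(BJ)/def2-SVP in the gas phase.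

The standard state is the last thing I change. With harmonic modes I get a barrier of 21.2 kcal/mol in free energy (harmonic, 1 M) above the separated molecules at ωB97M-V/def2-TZVP//B3LYP-D3(BJ)/def2-SVP in the gas phase. The barrier, counted from the separated molecules, rises by 14.9 kcal/mol when free energy (harmonic, 1 M) takes the place of electronic energy at B3LYP-D3(BJ)/def2-SVP in the gas phase. With the Grimme treatment I arrive at a barrier of 20.8 kcal/mol in free energy (low modes after Grimme, 1 M) above the separated molecules at ωB97M-V/def2-TZVP//B3LYP-D3(BJ)/def2-SVP in the gas phase. The barrier, counted from the separated molecules, rises by 14.5 kcal/mol when free energy (low modes after Grimme, 1 M) takes the place of electronic energy at B3LYP-D3(BJ)/def2-SVP in the gas phase.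

Now I follow the step to its end.

The step has a reaction energy of -107.8 kcal/mol in electronic energy between the minima at the two ends of the path at B3LYP-D3(BJ)/def2-SVP in the gas phase.

It also has a reaction energy of -111.3 kcal/mol in electronic energy between the minima at the two ends of the path at ωB97M-V/def2-TZVP//B3LYP-D3(BJ)/def2-SVP in the gas phase.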